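Question: how high is the barrier for the splitting of `N[N:9]1[CH2:1][CH2:3][CH2:6][NH:7]1` into `[CH2-][N+]([NH-])=[NH2+]` and `C=C`, how long are the two breaking bonds at the transition state, and where on the path does that transition state lie?

The forecaster thought at once of a cycloaddition run backwards. The drawn structures carry that reading. The ring of the reactant holds five atoms: N9, N7, C6, C3 and C1. An amino group hangs on N9 outside the ring. The labelled reaction is `N[N:9]1[NH:7][CH2:6][CH2:3][CH2:1]1>>[NH2+]=[N+:9]([NH-:7])[CH2-:1].[CH2:6]=[CH2:3]`. Two ring bonds go: C1-C3 breaks and C6-N7 breaks. The atoms C6 and C3 leave as ethylene. The three atoms C1, N9 and N7 stay joined, with the amino nitrogen still on N9 by a bond that goes from single to double in the drawing, and the product is drawn with positive formal charges on N9 and on the outer nitrogen and negative formal charges on C1 and N7.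

From this the forecaster reasoned toward the position of the transition state. It reasoned that a fragment with separated charges would be very high in energy where no medium surrounds it. The forecaster concluded that the reaction should therefore cost much energy, and that the transition state should lie late and look like the separated fragments. On the barrier, the forecaster argued that two single bonds of a saturated ring would have to give way while the departing three-atom fragment would receive little stabilisation. It guessed a value on that ground. On the lengths, the forecaster expected both bonds to break in one motion. It thought that N7 would be the more natural place for negative charge than C1, so the forecaster expected C6-N7 to be stretched further than C1-C3 at the transition state.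

Now the calculation, beginning with geometry. In the starting ring it gives C1-C3 measuring 1.56 Å at the reactant end of the path and C6-N7 measuring 1.48 Å. At the saddle point it gives C1-C3 at 2.33 Å and C6-N7 at 2.29 Å at the transition state. The reacting atoms form a ring of five atoms there, and the calculation gives a single imaginary frequency of 351i cm-1. In that mode, C1-C3 makes up 63% of the stretching of the two breaking bonds in the imaginary mode, and C6-N7 makes up 37% of the stretching of the two breaking bonds in the imaginary mode.

How far have the bonds changed at that point? A convention is needed here: bond orders are Wiberg bond orders in the IAO basis and charges are IAO charges, at B3LYP-D3(BJ)/def2-SVP. The calculation finds C1-C3 with a bond order of 0.32 at the transition state and C6-N7 with a bond order of 0.31. Set side by side, the bond order of C1-C3 at the transition state, 0.32, and that of C6-N7, 0.31, are about the same. On the scale from reactant to product, on average the two breaking bonds stand at 69% of their change in bond order at the transition state. As for the course of the whole event, along the path the bonds change in one stage. The bonds that stay have changed too: the calculation gives C6-C3 with a bond order of 1.65 at the transition state for the future ethylene, and in the three-atom fragment C1-N9 with a bond order of 1.35 and N9-N7 with a bond order of 1.32.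

The charges on the two ends of that fragment come next. For the carbon end the calculation gives -0.15 e on C1 at the reactant end of the path and -0.26 e on C1 at the transition state. For the nitrogen end it gives -0.32 e on N7 at the reactant end of the path and -0.42 e on N7 at the transition state.

Then the energies, for which the convention is this: what follows is electronic energy at ωB97M-V/def2-TZVP on geometries from B3LYP-D3(BJ)/def2-SVP in the gas phase wherever nothing else is named, with each barrier counted from the minimum at the reactant end of the path. The calculation gives a 58.6 kcal/mol barrier in electronic energy above the minimum at the reactant end of the path at ωB97M-V/def2-TZVP//B3LYP-D3(BJ)/def2-SVP in the gas phase. For the step as a whole it gives a reaction energy of 48.9 kcal/mol in electronic energy between the minima at the two ends of the path at ωB97M-V/def2-TZVP//B3LYP-D3(BJ)/def2-SVP in the gas phase.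

The verdicts follow, item by item. On the position along the path: the blind forecast that the transition state would be late holds: this is a late transition state. On the carbon-carbon distance: the blind forecast of 2.15 Å for C1-C3 at the transition state came out 0.18 Å too short. On the carbon-nitrogen distance: the forecast of 2.25 Å for C6-N7 came out 0.04 Å too short, which counts as a hit. On the height of the climb: the blind forecast of 46.0 kcal/mol for the barrier in electronic energy above the minimum at the reactant end of the path at ωB97M-V/def2-TZVP//B3LYP-D3(BJ)/def2-SVP in the gas phase came out 12.6 kcal/mol too low.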